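Question: how does the step `COC(=O)C[CH:5](CC(=O)OC)[S:2][S@@:1](C)=[O:9]>>COC(=O)C[C:5](CC(=O)OC)=[S:2].C[S:1][OH:9]` run along its path, and how high is its barrier?

Answer: the bond H5-O9 has to form, and the bonds H5-C5 and S2-S1 have to break. The step drawn here, read from left to right, is a syn elimination of a thiosulfinate over five centres, giving a thiocarbonyl compound and a sulfenic acid. In the reactant, C5 carries the hydrogen H5 and two identical arms, each a methylene group ending in a methyl ester group. C5 is bonded to S2, S2 to S1, and S1 carries a methyl group and the oxygen O9. The hydrogen H5 has to travel from C5 to O9, and at the transition state the reacting atoms C5, S2, S1, O9 and H5 form a ring of five atoms. The drawing also alters bonds that stay in place: C5-S2 rises to a double bond in `COC(=O)C[C:5](=[S:2])CC(=O)OC`, and S1-O9 drops to a single bond in `C[S:1][OH:9]`. S2 stays on C5, and S1 keeps its methyl group and O9, now joined to the former H5.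

For the numbers, the level is B3LYP-D3(BJ)/def2-SVP in the gas phase and the energies are given in electronic energy, unless something else is named; a barrier is counted from the minimum at the reactant end of the path. Bond orders need a convention too: the charges are IAO charges and the bond orders are of Wiberg's kind, in the IAO basis. What is open is how far each of these bonds has moved at a given place on the path, where the transition state lies, and how high it stands.

The atoms to watch are H5, between C5 and O9, and the pair S2 and S1. In the calculation, 50% into the stretch of the path in which the bonds change, the electronic energy at B3LYP-D3(BJ)/def2-SVP in the gas phase stands at 13.0 kcal/mol above the minimum at the reactant end of the path; H5-O9 is 1.42 Å long (bond order 0.25), H5-C5 is 1.20 Å long (0.65), S2-S1 is 2.53 Å long (0.54). Where does the transition state lie? The transition state lies at 55% of the stretch of the path in which the bonds change. The climb to that saddle point comes to a 15.7 kcal/mol barrier in electronic energy above the minimum at the reactant end of the path at B3LYP-D3(BJ)/def2-SVP in the gas phase. Beside it stands a 27.5 kcal/mol barrier in electronic energy above the minimum at the reactant end of the path at ωB97M-V/def2-TZVP//B3LYP-D3(BJ)/def2-SVP in the gas phase.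

Do H5-O9 and H5-C5 change together or one after the other? Along the path H5-O9 and H5-C5 change together. H5-O9 and H5-C5 are about equally far along at the transition state. How far have the forming and breaking bonds come at the transition state? The three forming and breaking bonds have made 52% of their change in bond order at the transition state, on average: by that measure (under 40% early, over 60% late) it is central; where it lies on the way, in per cent of the stretch, is another measure. Along the path the bonds change in one stage.

Back on the path, the same atoms H5, C5, O9, S2 and S1 are the ones to read. On the computed path, 100% into the stretch of the path in which the bonds change, the electronic energy at B3LYP-D3(BJ)/def2-SVP in the gas phase stands at 5.8 kcal/mol above the minimum at the reactant end of the path; H5-O9 is 0.99 Å long (bond order 0.80), H5-C5 is 2.17 Å long (0.04), S2-S1 is 2.80 Å long (0.17). The point at 100% of that stretch is not the path's end: its energy stands 7.4 kcal/mol above the minimum at the product end of the path. The step has a reaction energy of -1.6 kcal/mol in electronic energy between the minima at the two ends of the path at B3LYP-D3(BJ)/def2-SVP in the gas phase. A basis as small as def2-SVP describes oxidised sulfur poorly. With the geometries unchanged, a better level, ωB97M-V/def2-TZVP, gives this step a reaction energy of +9.9 kcal/mol. In electronic energy the step is therefore uphill, not downhill.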